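Read the ring first. In `N#C[C:2]1=[CH:4][CH:1]=[CH:3]CC1` the cyano group sits directly on C2, which is double-bonded to C4. C4 is joined to C1, and C1 is double-bonded to C3. C3 carries a hydrogen, and a chain of two methylene groups links it back round to C2. In the alkyne `CN(C)C(=O)[C:7]#[CH:5]` the dimethylamide group sits on C7 through its carbonyl carbon, and C5 is the bare end with its hydrogen.

The step as drawn is `N#C[C:2]1=[CH:4][CH:1]=[CH:3]CC1.CN(C)C(=O)[C:7]#[CH:5]>>CN(C)C(=O)[C:7]1=[CH:5][C@@H:3]2CC[C@@:2]1(C#N)[CH:4]=[CH:1]2`. Two bonds form: C2-C7 joins the carbon bearing the cyano group to the carbon bearing the amide group, and C3-C5 joins the two remaining ends. C4-C1 rises to a double bond, while C2-C4 and C1-C3 each drop to a single bond. In the product C7 and C5 are joined by a double bond. At the saddle point the reacting atoms form a ring of six atoms. That saddle point and the minima on both sides were optimised at B3LYP-D3(BJ)/def2-SVP, and each other level named below is a single point on those geometries.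

The step drawn here, read from left to right, is a Diels-Alder reaction with an alkyne as the dienophile. Turning an acyl group about its bond to the alkyne carbon can give more than one saddle point, and only one of them is given here, so its barrier is not shown to be the lowest; a check of eight reactions of amide, aldehyde, trifluoromethyl ketone and diester alkynes (b3lyp-d3bj with def2-svp, up to five starts each) found two to four, the two lowest about the same in height on six, close on two.

How high does the saddle point stand above the two partners, and how much does that number depend on the level used? What follows is electronic energy at B3LYP-D3(BJ)/def2-SVP in the gas phase, with each barrier counted from the separated molecules, wherever nothing else is named.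

The first swap is of basis set: with B3LYP-D3(BJ)/def2-SVP as the reference, B3LYP-D3(BJ)/6-31G(d)//B3LYP-D3(BJ)/def2-SVP moves the barrier, counted from the separated molecules, by no more than 0.7 kcal/mol, in electronic energy in the gas phase: the two values count as about the same. The second is of functional, on the original basis set: with B3LYP-D3(BJ)/def2-SVP as the reference, PBE0-D3(BJ)/def2-SVP//B3LYP-D3(BJ)/def2-SVP gives a barrier, counted from the separated molecules, that is 1.4 kcal/mol lower, in electronic energy in the gas phase. The third is again of functional: with B3LYP-D3(BJ)/def2-SVP as the reference, ωB97X-D/def2-SVP//B3LYP-D3(BJ)/def2-SVP gives a barrier, counted from the separated molecules, that is 5.3 kcal/mol higher, in electronic energy in the gas phase. The fourth changes the basis set as well: with B3LYP-D3(BJ)/def2-SVP as the reference, ωB97X-D/6-311+G(d,p)//B3LYP-D3(BJ)/def2-SVP gives a barrier, counted from the separated molecules, that is 8.0 kcal/mol higher, in electronic energy in the gas phase.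

Now the barriers themselves. The reference is a barrier of 9.8 kcal/mol above the separated molecules, in electronic energy at B3LYP-D3(BJ)/def2-SVP in the gas phase. The swap of basis set brings a barrier of 9.1 kcal/mol above the separated molecules, in electronic energy at B3LYP-D3(BJ)/6-31G(d)//B3LYP-D3(BJ)/def2-SVP in the gas phase. The swap to the second functional brings a barrier of 8.4 kcal/mol above the separated molecules, in electronic energy at PBE0-D3(BJ)/def2-SVP//B3LYP-D3(BJ)/def2-SVP in the gas phase. The remaining two swaps bring a barrier of 15.1 kcal/mol above the separated molecules, in electronic energy at ωB97X-D/def2-SVP//B3LYP-D3(BJ)/def2-SVP in the gas phase and a barrier of 17.8 kcal/mol above the separated molecules, in electronic energy at ωB97X-D/6-311+G(d,p)//B3LYP-D3(BJ)/def2-SVP in the gas phase.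

And the two ends of the step, the relaxed partners and the relaxed product? The calculation places them at a reaction energy of -47.6 kcal/mol between the separate, relaxed molecules of the two sides, in electronic energy at B3LYP-D3(BJ)/def2-SVP in the gas phase. The swap of basis set brings a reaction energy of -47.6 kcal/mol between the separate, relaxed molecules of the two sides, in electronic energy at B3LYP-D3(BJ)/6-31G(d)//B3LYP-D3(BJ)/def2-SVP in the gas phase. The swap to the second functional brings a reaction energy of -57.7 kcal/mol between the separate, relaxed molecules of the two sides, in electronic energy at PBE0-D3(BJ)/def2-SVP//B3LYP-D3(BJ)/def2-SVP in the gas phase. The remaining two swaps bring a reaction energy of -54.2 kcal/mol between the separate, relaxed molecules of the two sides, in electronic energy at ωB97X-D/def2-SVP//B3LYP-D3(BJ)/def2-SVP in the gas phase and a reaction energy of -48.9 kcal/mol between the separate, relaxed molecules of the two sides, in electronic energy at ωB97X-D/6-311+G(d,p)//B3LYP-D3(BJ)/def2-SVP in the gas phase.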